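Let us start with what stands on the board. The reactant `C/[N:4]=[N:1]/[CH:9]=[CH:5]/O` is an open chain of four reacting atoms, N4, N1, C9 and C5. N4 carries a methyl group, C5 carries a hydroxy group, and C9 has only its hydrogen. As drawn, N4 and N1 share a double bond, C9 and C5 share another, and a single bond joins N1 to C9. In the product `C[N:4]1[N:1]=[CH:9][CH:5]1O` the two ends of the chain are tied, so we have a ring of four atoms.

What must happen to the bonds? C5-N4 forms. C5-C9 drops to a single bond, C9-N1 rises to a double bond, and N1-N4 drops to a single bond. The transition state holds the reacting atoms in a ring of four atoms.

Now what would one expect from the drawing alone? The forecaster reasoned that the two ends swing toward each other while the double bonds shift inward. It reasoned that the new bond would form in a single motion with no intermediate. The forecaster thought that trading a double bond for a single bond in a small ring should leave the product above the reactant in energy. From that the forecaster inferred that the transition state should look like the product. The forecaster held that closures to four-membered rings of this kind would cost a great deal of energy.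

Before we walk the path we fix our conventions: energies are given in electronic energy at B3LYP-D3(BJ)/def2-SVP in the gas phase, unless something else is named, and a barrier is counted from the minimum at the reactant end of the path. We also need a yardstick for the bonds: the charges are IAO charges and the bond orders are of Wiberg's kind, in the IAO basis.

We begin at the reactant end and watch the gap between the two chain ends. The calculation gives this starting picture of the molecule, where 2% into the stretch of the path in which the bonds change, the electronic energy at B3LYP-D3(BJ)/def2-SVP in the gas phase stands at 14.6 kcal/mol above the minimum at the reactant end of the path; C5-N4 is 2.40 Å long (bond order 0.14).

Where on the path is the top? In the calculation, the transition state lies at 52% of the stretch of the path in which the bonds change. For the new bond itself, C5-N4 reaches half of its change at 52% of that stretch. On the position of the saddle point: the blind forecast that the transition state would be late does not hold: judged by how far the bond changes have come, the transition state is central.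

How high is that top? The calculation gives a barrier of 29.2 kcal/mol in electronic energy above the minimum at the reactant end of the path at B3LYP-D3(BJ)/def2-SVP in the gas phase. Beside it we write the single-point value on the same geometry, a barrier of 29.3 kcal/mol in electronic energy above the minimum at the reactant end of the path at ωB97M-V/def2-TZVP//B3LYP-D3(BJ)/def2-SVP in the gas phase. On the height: the blind forecast of 40.0 kcal/mol for the barrier in electronic energy above the minimum at the reactant end of the path at B3LYP-D3(BJ)/def2-SVP in the gas phase came out 10.8 kcal/mol too high.

Next we look past the top, again at the ring-closing bond. In the calculation, 75% into the stretch of the path in which the bonds change, the electronic energy at B3LYP-D3(BJ)/def2-SVP in the gas phase stands at 24.2 kcal/mol above the minimum at the reactant end of the path; C5-N4 is 1.78 Å long (bond order 0.74).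

Last question for the board: what is the shape of the whole path? On that, the blind forecast that the path would run in one stage holds: the path has a single stage.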